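On seeing the structures, the forecaster thought of a linear dipole with carbon at one end and sulfur at the other. The reaction as drawn is `N#CC[C:8]#[N+:9][S-:7].C[C:5](C)=[CH:3]OC(F)(F)F>>C[C:5]1(C)[S:7][N:9]=[C:8](CC#N)[C@H:3]1OC(F)(F)F`.

The step drawn here, read from left to right, is a 1,3-dipolar cycloaddition of a nitrile sulfide to an alkene.

Partner A is `N#CC[C:8]#[N+:9][S-:7]`, which bears S7, C8 and N9, and partner B is `C[C:5](C)=[CH:3]OC(F)(F)F`, which bears C3 and C5.

What can be read off these structures without any calculation? In partner A, C8 carries the cyanomethyl group and is joined to N9, and N9 is joined to S7. In partner B, C5 bears two methyl groups and C3 bears the trifluoromethoxy group. The bonds C8-C3 and S7-C5 form. The drawn product holds a five-membered ring.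

What has to be known about this step? How high its barrier stands, how long the two forming bonds are at the transition state, and where on the path that state lies.

The forecaster reasoned that the cyanomethyl group should make C8 an electrophilic end. It expected C8-C3 to be the more advanced bond, with C3 the smaller terminus. It reasoned that S7-C5 would trail because sulfur is large and its bonds are long, and that the methyl groups on C5 would push sulfur away. The forecaster assumed a length for each forming bond at the transition state, with S7-C5 the longer of the two. For the height of the barrier, the forecaster reasoned that the dipole should be reactive, and that the cost should come mainly from bringing two molecules together. It concluded that the transition state should be central, with the pi systems polarised and both new bonds still distant from their final lengths.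

Is there one saddle point to ask about, or several? The path has a single stage, and its saddle point carries a single imaginary frequency of 386i cm-1.

How high does that saddle point stand? The level is ωB97M-V/def2-TZVP//B3LYP-D3(BJ)/def2-SVP in the gas phase and the energies are given in free energy (low modes after Grimme, 1 M), unless something else is named; a barrier is counted from the separated molecules. The calculation arrives at a barrier in free energy (low modes after Grimme, 1 M) above the separated molecules at ωB97M-V/def2-TZVP//B3LYP-D3(BJ)/def2-SVP in the gas phase that comes to 21.6 kcal/mol. The blind forecast of 19.0 kcal/mol for the barrier in free energy (low modes after Grimme, 1 M) above the separated molecules at ωB97M-V/def2-TZVP//B3LYP-D3(BJ)/def2-SVP in the gas phase came out 2.6 kcal/mol too low.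

And what does the step as a whole come to? Its balance is a reaction energy of -38.9 kcal/mol in free energy (low modes after Grimme, 1 M) between the separate, relaxed molecules of the two sides at ωB97M-V/def2-TZVP//B3LYP-D3(BJ)/def2-SVP in the gas phase.

Now the geometry, one forming bond at a time. What separates the two carbons? The optimised structures have a C8-C3 distance of 1.52 Å at the product end of the path and a C8-C3 distance of 2.19 Å at the transition state. The forecast of 2.20 Å for C8-C3 came out 0.01 Å too long, which counts as a hit.

And the sulfur side? Here the same two points of the path give an S7-C5 distance of 1.88 Å at the product end of the path and an S7-C5 distance of 2.90 Å at the transition state. The forecast of 2.55 Å for S7-C5 came out 0.35 Å too short.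

A distance is one measure of a bond, and a careful reader will want a second one. Charges are IAO charges and bond orders are Wiberg bond orders in the IAO basis, at B3LYP-D3(BJ)/def2-SVP.

Has charge moved between the two partners at the saddle point? Partner A has taken up 0.03 e of charge at the transition state, and partner B has given up 0.03 e of charge at the transition state. What about the sulfur atom itself? The calculation has a charge of -0.10 e on S7 at the reactant end of the path and a charge of -0.01 e on S7 at the transition state.

How is the motion across the saddle point shared out? Of the stretching of the two forming bonds in the imaginary mode, C8-C3 makes up 82%.

There remains the question of position on the path, and that needs all four changing bonds. The two new bonds stand at C8-C3 with a bond order of 0.29 at the transition state and S7-C5 with a bond order of 0.21. The remaining two stand at C8-N9 with a bond order of 2.19 and C3-C5 with a bond order of 1.57. C8-C3 has covered 30% of the way to its product bond order, and S7-C5 has covered 23% of the way to its product bond order. The two forming bonds have made 26% of their change in bond order on average. The blind forecast that the transition state would be central does not hold: this is an early transition state.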